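What the forecaster could see was the pair of drawn structures, the bonds that change, and the question asked; what stayed hidden was every number of the calculation. The reactant is `C[O+]=[C-:5][NH:3][CH3:4]`, the product `[H]/[N:3]=[C:5](/OC)[CH3:4]`. Read off the drawings, the step is simple to state. The methyl carbon C4 sits on nitrogen N3 in the reactant and on carbon C5 in the product. C4-N3 breaks, and C5-C4 forms. C5 also carries a methoxy group on both sides, and N3 keeps its hydrogen. The three reacting atoms make a ring of three at the transition state.

The forecaster reasoned that the nitrogen and the methoxy oxygen both feed electrons into C5. It reasoned that this would leave C5 a poor landing place for an incoming group. The forecaster thought that taking the methyl group off a nitrogen tied up in this sharing would cost much energy, and it reasoned that a methyl group would bridge two atoms less easily than a hydrogen. From this the forecaster expected a high barrier in spite of the large driving force that it assumed. For the geometry the forecaster pictured C4 sitting roughly between N3 and C5. It expected the old bond to be stretched well beyond a normal single bond, and it expected the new bond to be long as well. The forecaster argued that the methyl group would have to be substantially detached before it could bond to C5, so it expected a central transition state.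

The data set of Grambow, Pattanaik and Green reports no path followed down from this saddle point; it checked that the motion of the imaginary mode fits the bonds that change. The saddle point and the energies at ωB97X-D3/def2-TZVP are the set's: electronic energies in the gas phase, each side as the set optimised it. Ours, at B3LYP-D3(BJ)/def2-SVP on the set's geometries, are the bond orders (Wiberg, IAO basis), the IAO charges and any energy named at that level. The direction told here is the opposite of the one that the set lists, and the barrier at the set's level is counted from the set's own energies of the saddle point and of the side told here as the reactant.

The geometry comes before the energies. For the bond between the methyl carbon and nitrogen, the optimised structures have C4-N3 at 1.44 Å in the reactant and C4-N3 at 1.47 Å at the transition state. On this distance, the forecast of 1.95 Å for C4-N3 is 0.48 Å longer than the calculated value. The other side of the three-membered ring has C5-C4 at 2.37 Å, to be set beside C5-C4 at 1.50 Å in the product. The blind forecast of 2.05 Å for C5-C4 at the transition state is 0.32 Å shorter than the calculated value.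

The bond orders describe the same saddle point in another currency. They show a C4-N3 bond order of 0.99 and a C5-C4 bond order of 0.03. As shares of the whole change, C4-N3 has made 1% of its change in bond order, and C5-C4 has made 2% of its change in bond order. On average the two forming and breaking bonds stand at 1% of their change in bond order. As for where the saddle point lies between the two sides, the blind forecast that the transition state would be central does not hold: the transition state is early.

The charges give one further look at the nitrogen, with -0.24 e on N3 in the reactant and -0.42 e on N3 at the transition state.

Now the energies. The calculation finds a reaction energy that comes to -35.9 kcal/mol. For the way back there is a reverse barrier above the product that comes to 66.9 kcal/mol. The forward step has a barrier of 31.0 kcal/mol above the reactant. Regarding that height, the blind forecast of 46.0 kcal/mol for the barrier lies 15.0 kcal/mol over the calculated value.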